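At the reactant end of the path stands `O=[N+]([O-])[C@H:3]([CH2:9][CH:6]=[CH2:1])[CH:8]=[CH2:4]`, with every bond still as drawn. C3 bears the nitro group and is joined to two carbon arms. One arm consists of the methylene C9 and the double bond between C6 and C1. The other is the vinyl group made of C8 and C4. The product is `O=[N+]([O-])/[CH:3]=[CH:8]/[CH2:4][CH2:1][CH:6]=[CH2:9]`, in which the nitro group stands on a double bond and the chain ends in a vinyl group at C6 and C9.

Comparing the two structures gives the list of changes. C1-C4 forms. C9-C3 breaks. C6-C9 rises to a double bond and so does C3-C8. C1-C6 drops to a single bond and so does C8-C4. The six carbons C1, C6, C9, C3, C8 and C4 are thus all involved, and at the transition state the reacting atoms form a ring of six atoms in a chair shape.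

Three questions remain open after this reading of the structures. How far has each of the two sigma bonds changed at successive places on the way? Where on that way does the transition state lie? How high is the barrier?

Two conventions are needed for what comes next. For the electronic description, the bond orders are of Wiberg's kind, in the IAO basis and the charges are IAO charges. For the energies, unless something else is named, an energy here is an electronic energy at B3LYP-D3(BJ)/def2-SVP in the gas phase, and a barrier is counted from the minimum at the reactant end of the path.

The place to look on the reactant side of the summit is the pair of sigma bonds, the one at C3 and the contact between the two terminal carbons: at 24% of the stretch of the path in which the bonds change the electronic energy at B3LYP-D3(BJ)/def2-SVP in the gas phase is 21.1 kcal/mol above the minimum at the reactant end of the path, with C1-C4 at 2.39 Å (bond order 0.15), C9-C3 at 1.81 Å (0.77).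

The next matter is the position of the summit itself. In the calculation, the transition state lies at 49% of the stretch of the path in which the bonds change. At that place the same two distances are again the thing to inspect: at 49% of the stretch of the path in which the bonds change the electronic energy at B3LYP-D3(BJ)/def2-SVP in the gas phase is 29.8 kcal/mol above the minimum at the reactant end of the path, with C1-C4 at 2.15 Å (bond order 0.42), C9-C3 at 2.11 Å (0.44). As a classification, judged by how far the bond changes have come, the transition state is central, and the path has a single stage.

How the two sigma bonds stand relative to each other can be read from their midpoints alone. For the bond at the nitro-bearing carbon, C9-C3 is half changed at 46% of the stretch of the path in which the bonds change. For the bond between the chain ends, C1-C4 is half changed at 54% of that stretch.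

Beyond the summit the same two bonds are examined once again, now on the product side: at 74% of the stretch of the path in which the bonds change the electronic energy at B3LYP-D3(BJ)/def2-SVP in the gas phase is 21.2 kcal/mol above the minimum at the reactant end of the path, with C1-C4 at 1.85 Å (bond order 0.77), C9-C3 at 2.34 Å (0.16).

There remains the height of the barrier. The path itself has a barrier in electronic energy above the minimum at the reactant end of the path at B3LYP-D3(BJ)/def2-SVP in the gas phase that comes to 29.8 kcal/mol. A single-point evaluation on the same geometries yields a barrier in electronic energy above the minimum at the reactant end of the path at ωB97M-V/def2-TZVP//B3LYP-D3(BJ)/def2-SVP in the gas phase that comes to 36.8 kcal/mol.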